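The question is which bonds change in `C[Si](C)(C)C[C@H:7]1[CH2:8][CH2:6][C:1]1=O>>C[Si](C)(C)C[CH:7]=[C:1]=O.[CH2:8]=[CH2:6]` and how high the barrier of that change is.

C7 bears one hydrogen and a trimethylsilylmethyl group, a methylene carbon joined to a silicon atom that carries three methyl groups. C1, its neighbour in the ring, bears the carbonyl oxygen. C8 and C6 are ring methylenes with two hydrogens each.

The step drawn here, read from left to right, is a [2+2] cycloreversion of a cyclobutanone to a ketene and an alkene.

The reactant `C[Si](C)(C)C[C@H:7]1[CH2:8][CH2:6][C:1]1=O` is a single molecule, a ketone with a ring of four carbon atoms, joined in the order C1, C7, C8, C6 and back to C1. C1 is the carbonyl carbon of that ketone. C7 is the one stereocentre of the molecule, and the silicon atom stands outside the ring, two bonds away from C7. The ring consists of four bonds: C7-C1, C7-C8, C8-C6 and C6-C1.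

Two of these bonds break, C7-C8 and C6-C1, and they share no atom. Each of the other two, C7-C1 and C8-C6, rises to a double bond. The ring opens into two molecules, and no bond forms between atoms that were unbonded in the reactant.

One product is the ketene `C[Si](C)(C)C[CH:7]=[C:1]=O`: C1 now has double bonds to C7 and to oxygen, C7 bears its hydrogen and the trimethylsilylmethyl group, and the stereocentre is gone. The other product is ethene, `[CH2:8]=[CH2:6]`, whose C8 and C6 are joined by the new double bond. The carbon-oxygen bond and the bonds of the silicon side chain stand outside the list of changes.

Counted from the reactant at its lowest located minimum; in this class one molecule passes through the saddle point; all at B3LYP-D3(BJ)/def2-SVP, geometries and harmonic frequencies too, as an ideal gas at 298.15 K and 1 atm. From electronic to Gibbs free energy a barrier adds three changes: zero-point energy, thermal enthalpy, and entropy times minus the temperature. 49.3 kcal/mol in electronic energy, 45.4 kcal/mol in free energy: a correction of -3.9 kcal/mol. By itself the entropy term is -1.6 kcal/mol: on one molecule's way to the saddle point, translation and nearly all rotation stay as they were. Four in five of 44 counted reactions of the class show a correction from -2.7 kcal/mol to -1.4 kcal/mol, median -1.9 kcal/mol; here it lies under that range. For a further reaction of the class: its electronic barrier less 1.9 kcal/mol, margin 0.8 kcal/mol: enough in at least four of five counted reactions. 49.3 kcal/mol less 1.9 kcal/mol leaves 47.4 kcal/mol; computed: 45.4 kcal/mol; the gap, 2.0 kcal/mol, lies outside the margin.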